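What barrier does this step have in two kinds of calculation, where does it stand among the steps of its class, and what carries over to a next step of that class? As drawn, the step is `[H]/N=[CH:5]/[O:2][NH:3]C>>[H]/N=[CH:5]/[N@@H+:3](C)[O-:2]`: C5 carries one hydrogen and a double bond to an imine nitrogen that bears a hydrogen of its own, O2 stands between C5 and N3, and N3 carries one hydrogen and a methyl group. This step is classed by the bonds that change in it: a carbon-nitrogen bond forms and a carbon-oxygen bond breaks; the other members are steps that start from one molecule, taken from two public data sets and computed anew, that share this pattern. The sorting looks at the changing bonds and at which of them share an atom, at nothing beyond in the molecule; the members hold up to 10 non-hydrogen atoms. The reactant is an open chain of uncharged atoms, and O2 is the one link between the imine carbon C5 and the amine nitrogen N3. In the same step, N3-C5 forms and C5-O2 breaks. The imine carbon passes from O2 to N3, the atom bonded to O2 in the reactant. In the product, `[H]/N=[CH:5]/[N@@H+:3](C)[O-:2]`, N3 bears four groups, namely C5, O2, the methyl group and its hydrogen, and with them a formal positive charge and a drawn stereocentre. O2 now bears N3 alone and a formal negative charge. The two charges cancel, and the molecule as a whole is neutral. Geometries from B3LYP-D3(BJ)/def2-SVP; on them electronic energies in the gas phase, barriers from the minimum at the reactant end of the path. The barrier of this step: 44.6 kcal/mol at B3LYP/def2-SVP; 43.8 kcal/mol at B3LYP-D3(BJ)/def2-SVP; the move, -0.8 kcal/mol. The 120 steps of its class computed alike show -0.8 kcal/mol in the median for that change, eight of ten between -1.8 kcal/mol and -0.2 kcal/mol: this step lies inside that span. A median move of -0.8 kcal/mol is less than the scatter around it: the allowance counts for more than the median; what carries over to a next step computed alike is the barrier at B3LYP/def2-SVP plus the class's median, with an allowance of 1.0 kcal/mol, as an estimate of the barrier at B3LYP-D3(BJ)/def2-SVP: eight of ten or more of the counted steps lay inside. This step itself: 44.6 kcal/mol at B3LYP/def2-SVP against 43.8 kcal/mol at B3LYP-D3(BJ)/def2-SVP, 0.8 kcal/mol apart; with the median added 43.8 kcal/mol, 0.0 kcal/mol apart: within the allowance. This step is itself among the 120 steps counted.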